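What can be trusted from the start is the drawing, so begin there: `CO[C:6](=O)[CH-:7]S(C)(=O)=O.N[C:5](=O)[CH:1]=[CH2:9]>>CO[C:6](=O)[C@@H:7](S(C)(=O)=O)[CH2:9]/[CH:1]=[C:5](\N)[O-]`. C7 carries the formal negative charge and has two groups on it: the ester group, joined through C6, and the methylsulfonyl group. C9 is the methylene end of a carbon-carbon double bond. Its neighbour C1 bears C5, the carbon of a primary amide group. One bond forms, C7-C9. C9-C1 drops to a single bond, C1-C5 rises to a double bond and the carbon-oxygen double bond at C5 drops to a single bond, and in the product the formal negative charge stands on the oxygen of C5. As drawn, from left to right, this step is a conjugate addition to an unsaturated carbonyl compound.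

What has to be known now? How high is the climb to the saddle point, and is there one answer or several? A height needs a zero and a method. Barriers are counted from the separated molecules; unless something else is named they are given in electronic energy, in a conductor-like polarizable continuum model of dimethyl sulfoxide, at ωB97M-V/def2-TZVP//B3LYP-D3(BJ)/ma-def2-SVP (with p functions on hydrogen); the geometries were optimised in that medium too. On that convention, the calculation gives a barrier in electronic energy above the separated molecules at ωB97M-V/def2-TZVP//B3LYP-D3(BJ)/ma-def2-SVP (with p functions on hydrogen) in a conductor-like polarizable continuum model of dimethyl sulfoxide that comes to 13.6 kcal/mol.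

Is that figure the barrier, though? It leaves the vibrations out, so they are the first thing to check. Adding them brings a barrier in electronic energy with zero-point energy above the separated molecules at ωB97M-V/def2-TZVP//B3LYP-D3(BJ)/ma-def2-SVP (with p functions on hydrogen) in a conductor-like polarizable continuum model of dimethyl sulfoxide that comes to 15.0 kcal/mol. Enthalpy is the next kind of energy to examine, and for it the step shows a barrier in enthalpy above the separated molecules at ωB97M-V/def2-TZVP//B3LYP-D3(BJ)/ma-def2-SVP (with p functions on hydrogen) in a conductor-like polarizable continuum model of dimethyl sulfoxide that comes to 14.5 kcal/mol.

The free energy of activation is the difference in Gibbs free energy between the saddle point and the separated molecules in their standard state.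

The harmonic treatment yields a barrier in free energy (harmonic, 1 atm) above the separated molecules at ωB97M-V/def2-TZVP//B3LYP-D3(BJ)/ma-def2-SVP (with p functions on hydrogen) in a conductor-like polarizable continuum model of dimethyl sulfoxide that comes to 27.5 kcal/mol. What happens when the low modes are handled differently? Their treatment after Grimme brings a barrier in free energy (low modes after Grimme, 1 atm) above the separated molecules at ωB97M-V/def2-TZVP//B3LYP-D3(BJ)/ma-def2-SVP (with p functions on hydrogen) in a conductor-like polarizable continuum model of dimethyl sulfoxide that comes to 28.5 kcal/mol. And the standard state, which is a choice as well? The harmonic figure for the other state is a barrier in free energy (harmonic, 1 M) above the separated molecules at ωB97M-V/def2-TZVP//B3LYP-D3(BJ)/ma-def2-SVP (with p functions on hydrogen) in a conductor-like polarizable continuum model of dimethyl sulfoxide that comes to 25.6 kcal/mol. With the low modes after Grimme, the same state gives a barrier in free energy (low modes after Grimme, 1 M) above the separated molecules at ωB97M-V/def2-TZVP//B3LYP-D3(BJ)/ma-def2-SVP (with p functions on hydrogen) in a conductor-like polarizable continuum model of dimethyl sulfoxide that comes to 26.6 kcal/mol.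

A sceptic next holds the structures fixed and changes the method. On the geometries optimised at B3LYP-D3(BJ)/ma-def2-SVP (with p functions on hydrogen), the saddle point's and those of the minima on both sides, the barrier in electronic energy above the separated molecules in a conductor-like polarizable continuum model of dimethyl sulfoxide comes to 8.5 kcal/mol at B3LYP-D3(BJ)/ma-def2-SVP (with p functions on hydrogen), 11.1 kcal/mol at B3LYP-D3(BJ)/def2-TZVP, 12.9 kcal/mol at M06-2X/def2-TZVP, 9.1 kcal/mol at PBE0-D3(BJ)/def2-TZVP and 13.6 kcal/mol at ωB97M-V/def2-TZVP.

What does the continuum itself do to the height? Going from the gas phase to a conductor-like polarizable continuum model of dichloromethane at B3LYP-D3(BJ)/ma-def2-SVP (with p functions on hydrogen), both on the geometries optimised in a conductor-like polarizable continuum model of dimethyl sulfoxide, in electronic energy, raises the barrier, counted from the separated molecules, by 10.5 kcal/mol. For the medium of the geometries, going from the gas phase to a conductor-like polarizable continuum model of dimethyl sulfoxide at B3LYP-D3(BJ)/ma-def2-SVP (with p functions on hydrogen), both on the geometries optimised in a conductor-like polarizable continuum model of dimethyl sulfoxide, in electronic energy, raises the barrier, counted from the separated molecules, by 11.8 kcal/mol. One further medium remains to check: going from the gas phase to a conductor-like polarizable continuum model of water at B3LYP-D3(BJ)/ma-def2-SVP (with p functions on hydrogen), both on the geometries optimised in a conductor-like polarizable continuum model of dimethyl sulfoxide, in electronic energy, raises the barrier, counted from the separated molecules, by 11.9 kcal/mol.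

Where does the step lead? The path has a reaction energy in electronic energy between the minima at the two ends of the path at B3LYP-D3(BJ)/ma-def2-SVP (with p functions on hydrogen) in a conductor-like polarizable continuum model of dimethyl sulfoxide that comes to 4.4 kcal/mol. It also has a reaction energy in electronic energy between the minima at the two ends of the path at ωB97M-V/def2-TZVP//B3LYP-D3(BJ)/ma-def2-SVP (with p functions on hydrogen) in a conductor-like polarizable continuum model of dimethyl sulfoxide that comes to 3.9 kcal/mol.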